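`C/[N+:8]([CH2-:5])=[CH:2]\C#N.C[C:6]#[CH:4]>>C[N:8]1[CH2:5][CH:4]=[C:6](C)[C@@H:2]1C#N`

`C/[N+:8]([CH2-:5])=[CH:2]\[C:3](C)=O.C[C:6]#[CH:4]>>C[N:8]1[CH2:5][CH:4]=[C:6](C)[C@H:2]1[C:3](C)=O`

As drawn, from left to right, either reaction is a 1,3-dipolar cycloaddition of an azomethine ylide to an alkyne.

What stays the same in both reactions is the alkyne and the frame of the ylide. The alkyne has a terminal carbon, C4, with its hydrogen, and an internal carbon, C6, with a methyl group. The ylide is built around nitrogen N8, which carries a methyl group and a formal plus charge. On one side of N8 lies the methylene end C5, with the formal minus charge; on the other lies C2, a carbon with one hydrogen, double-bonded to N8.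

In the cyano member and the acetyl member alike, two bonds form: C2-C6 and C5-C4. No bond is drawn as breaking. C6-C4 goes from a triple bond to a double bond, and the carbon-nitrogen double bond at C2 becomes a single bond. The one group that is changed sits on C2, an atom that gains a bond: the cyano member has a cyano group there, and the acetyl member has an acetyl group, attached through its carbonyl carbon C3.

Each product is a neutral five-membered ring holding one nitrogen and one carbon-carbon double bond. N8 and C6 each keep their methyl group, C6 is double-bonded to C4, and C2 carries one hydrogen beside the cyano group or the acetyl group.

Every barrier below is an electronic energy in the gas phase; gaps of 1.0 kcal/mol or less are left uncalled; both members' barriers are counted from the separated molecules; no structure is optimised anew for either level: the geometries are those of B3LYP-D3(BJ)/def2-SVP.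

At M06-2X/def2-TZVP one finds a barrier of 3.7 kcal/mol for the cyano member and of 6.6 kcal/mol for the acetyl member; between the two lies a gap of 2.9 kcal/mol, the cyano member being the lower.

For the cyano member the barrier at ωB97M-V/def2-TZVP is 3.3 kcal/mol, for the acetyl member it is 6.3 kcal/mol; the gap is 3.0 kcal/mol, and the lower barrier is the cyano member's.

Set against M06-2X/def2-TZVP, ωB97M-V/def2-TZVP moves the cyano member's barrier by -0.4 kcal/mol and the acetyl member's by -0.3 kcal/mol; the acetyl member's barrier less the cyano member's makes a gap of +2.9 kcal/mol before the change and of +3.0 kcal/mol after, a move of 0.1 kcal/mol.

Among 77 counted pairs that 77 reactions of the class form, a single barrier moves by a median of 0.6 kcal/mol, the gap of a pair by a median of 0.2 kcal/mol, signs left aside; eight of ten gaps keep within 0.3 kcal/mol; counted over the 51 pairs whose gap is called at M06-2X/def2-TZVP: the same order at ωB97M-V/def2-TZVP in 45, the other order in none, too close to call in 6; the count holds this pair too.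

Should a further pair of this class come up, the estimate of the gap at ωB97M-V/def2-TZVP is the gap at M06-2X/def2-TZVP, to within 0.3 kcal/mol in eight cases of ten; a barrier by itself moves by 0.6 kcal/mol in the median, at least twice as far as a gap (0.2 kcal/mol); how true either level is lies outside these numbers.

Worked on this pair: a move of 0.1 kcal/mol, within the 0.3 kcal/mol that eight of ten keep; and the order stands: the lower barrier is the cyano member's at M06-2X/def2-TZVP and at ωB97M-V/def2-TZVP.

How often such an estimate holds was counted on some computed cases of the class; for further cases it may hold less often.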